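Difluoromethyl member: `FC(F)[C:8]#[N+:6][S-:1].CC(C)(C)[C:7]#[CH:2]>>CC(C)(C)[c:7]1[c:8](C(F)F)[n:6][s:1][cH:2]1`. Methyl member: `C[C:8]#[N+:6][S-:1].CC(C)(C)[C:7]#[CH:2]>>CC(C)(C)[c:7]1[c:8](C)[n:6][s:1][cH:2]1`.

One class holds both reactions shown: taken from left to right as drawn, either one is a 1,3-dipolar cycloaddition of a nitrile sulfide to an alkyne.

Same in both: one of the two molecules on the left-hand side, the alkyne with its tert-butyl group on C7 and its hydrogen on C2, and the chain S1, N6, C8 in the other molecule, with a positive formal charge on N6 and a negative one on S1. On the right-hand side of each reaction stands one molecule, with a five-membered ring of one sulfur, one nitrogen and three carbons, and no formal charges. Two bonds are new there, in both reactions: C8-C7 and S1-C2. None of the left-hand bonds is gone altogether. C8-N6 and C7-C2 stand on both sides: triple bonds on the left-hand side, ring bonds on the right-hand side. The one group that changes is the substituent on C8: the difluoromethyl member carries a difluoromethyl group there, the methyl member a methyl group. On the left-hand side that group is bonded to C8, the nitrile carbon, an atom whose bonds change. On the right-hand side it is still on C8, now a ring atom between N6 and C7.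

Lower means more negative or less positive, and a lower member is named only where the two differ by more than 1.0 kcal/mol; what is compared throughout is the electronic reaction energy in the gas phase; right-hand side less left-hand side, taken between the separate, relaxed molecules of the two sides: that is either member's reaction energy; at neither level is a structure relaxed again: reactants and products stand as optimised at B3LYP-D3(BJ)/def2-SVP.

At B3LYP/def2-SVP the reaction energy of the difluoromethyl member is -78.4 kcal/mol and that of the methyl member -67.5 kcal/mol: the difluoromethyl member is lower in reaction energy by 10.9 kcal/mol.

The difluoromethyl member's reaction energy at B3LYP-D3(BJ)/def2-SVP amounts to -87.7 kcal/mol, the methyl member's to -76.7 kcal/mol: the difluoromethyl member is lower in reaction energy by 11.0 kcal/mol.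

Subtracting the difluoromethyl member's reaction energy from the methyl member's gives the energy of a formal exchange: the methyl member's reaction forwards, the difluoromethyl member's backwards.

From B3LYP/def2-SVP to B3LYP-D3(BJ)/def2-SVP, -9.3 kcal/mol is the shift of the difluoromethyl member's reaction energy and -9.2 kcal/mol that of the methyl member's; that takes the difference from +10.9 kcal/mol to +11.0 kcal/mol: a change of 0.1 kcal/mol.

The count for this class covers 363 pairs built from 281 reactions: a reaction energy shifts by 8.2 kcal/mol in the median, a difference by 0.3 kcal/mol (sizes only); eight in ten differences change by 0.9 kcal/mol at most; 216 pairs can be ranked at B3LYP/def2-SVP, and at B3LYP-D3(BJ)/def2-SVP the ranking is unchanged in 176, reversed in none and lost, as too close, in 40; that count includes this pair.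

For one more pair from the class, the difference at B3LYP/def2-SVP serves as the estimate at B3LYP-D3(BJ)/def2-SVP, to within 0.9 kcal/mol eight times out of ten; in 176 of the 216 ranked pairs the lower member stays the same; single reaction energies are shifted at least twice as much, 8.2 kcal/mol against 0.3 kcal/mol in the median; what is measured is the change of level, not the error of either level.

For this pair the rule is off by 0.1 kcal/mol, a miss within the 0.9 kcal/mol that covers eight pairs in ten; the difluoromethyl member stays the lower member, at B3LYP/def2-SVP and at B3LYP-D3(BJ)/def2-SVP.

How often such an estimate holds was counted on some computed cases of the class; for further cases it may hold less often.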